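Which bonds have to be made and broken in `CC(=O)O[C:1]1=[CH:5][CH:7]=[C:12](C)[CH2:13][CH2:6]1.[CH2:10]=[CH2:9]>>CC(=O)O[c:1]1[cH:5][cH:7][c:12](C)[cH:13][cH:6]1.[CH3:10][CH3:9]`, with H13-C10 and H6-C9 to make and H13-C13 and C6-H6 to break, and what sits at those atoms?

The step drawn here, read from left to right, is a transfer of two hydrogens from a dihydroarene to an alkene, drawn as one step.

Let us take the molecules one at a time. The dihydroarene is `CC(=O)O[C:1]1=[CH:5][CH:7]=[C:12](C)[CH2:13][CH2:6]1`, a six-membered ring whose atoms run C1, C5, C7, C12, C13, C6 and back to C1. C1 bears the acetoxy group through its oxygen and has a double bond to C5. C7 has a double bond to C12, and C12 bears a methyl group. C13 and C6 are neighbouring methylene carbons of the ring, holding H13 and H6; C13 is bonded to C12, and C6 is bonded to C1. The alkene is `[CH2:10]=[CH2:9]`, with two methylene ends, C10 and C9, joined by a double bond. H13 passes to C10 and H6 passes to C9, and C10-C9 drops to a single bond. What is new in the products is a benzene ring in `CC(=O)O[c:1]1[cH:5][cH:7][c:12](C)[cH:13][cH:6]1`, where C13 and C6 each bear one hydrogen, and the ethane `[CH3:10][CH3:9]`, where C10 and C9 each bear three hydrogens.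

On geometries from B3LYP-D3(BJ)/def2-SVP throughout: electronic energies in the gas phase, with barriers from the separated molecules. -5.9 kcal/mol: by so much this step's barrier moves from B3LYP/def2-SVP, 28.3 kcal/mol, to B3LYP-D3(BJ)/def2-SVP, 22.4 kcal/mol. Computed alike, 50 steps of its class show a median move of -8.2 kcal/mol; between -11.0 kcal/mol and -5.0 kcal/mol fall eight of ten moves: this step lies inside that span. For a next step computed alike, put the B3LYP-D3(BJ)/def2-SVP barrier at the B3LYP/def2-SVP barrier plus the class's median, allowance 3.2 kcal/mol: in the class itself that held for eight of ten or more of the steps. With no median added, this step's two barriers, 28.3 kcal/mol and 22.4 kcal/mol, are 5.9 kcal/mol apart; the class's median added gives a sum of 20.1 kcal/mol, 2.3 kcal/mol away: within the allowance. This step belongs to the 50 steps counted. On the same geometries the more reliable ωB97M-V/def2-TZVP gives this step a barrier of 33.9 kcal/mol.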